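How high is the barrier of this step at each level of theory used, and how far do the numbers differ from level to level?

In `O=[C:6]([N:3]=[N+:8]=[N-:7])[C:1]1(c2ccoc2)CC1>>[N:7]#[N:8].O=[C:6]=[N:3][C:1]1(c2ccoc2)CC1`, one bond has to be made, C1-N3, and two have to be broken, C1-C6 and N3-N8. C6-N3 rises to a double bond, and N7 and N8 leave as dinitrogen, joined by the triple bond drawn on the right. C1 carries a three-membered carbon ring and a five-membered ring that contains oxygen, and no bond of either ring changes. The group on C1 stays intact while C1 passes from C6 to N3.

As drawn, from left to right, this step is a Curtius rearrangement.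

The saddle point and the minima on both sides were optimised at B3LYP-D3(BJ)/def2-SVP, and every other level is a single point on those structures. Two things are open. What number does each level give for the barrier? And which way, and by how much, does each number stand off from that of the geometry's own level?

For all that comes next, unless something else is named, an energy here is an electronic energy at B3LYP-D3(BJ)/def2-SVP in the gas phase, and a barrier is counted from the reactant at its lowest located minimum. In the calculation, keeping the structures of the saddle point and of the minima on both sides as B3LYP-D3(BJ)/def2-SVP gave them, the barrier in electronic energy above the reactant at its lowest located minimum in the gas phase is 38.6 kcal/mol at B3LYP-D3(BJ)/def2-SVP, 33.1 kcal/mol at B3LYP/6-31G(d), 38.0 kcal/mol at B3LYP/def2-SVP, 36.5 kcal/mol at M06-2X/6-31G(d), 41.3 kcal/mol at ωB97X-D/def2-SVP and 35.6 kcal/mol at ωB97X-D/def2-TZVP.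

Now the energy of the whole step. Going from `[N-]=[N+]=NC(=O)C1(c2ccoc2)CC1` to dinitrogen, `N#N`, and `O=C=NC1(c2ccoc2)CC1`, the calculation arrives at a reaction energy of -41.2 kcal/mol in electronic energy between the separate, relaxed molecules of the two sides at B3LYP-D3(BJ)/def2-SVP in the gas phase. The next two values are a reaction energy of -44.9 kcal/mol in electronic energy between the separate, relaxed molecules of the two sides at B3LYP/6-31G(d)//B3LYP-D3(BJ)/def2-SVP in the gas phase and a reaction energy of -44.5 kcal/mol in electronic energy between the separate, relaxed molecules of the two sides at B3LYP/def2-SVP//B3LYP-D3(BJ)/def2-SVP in the gas phase. Then comes a reaction energy of -45.7 kcal/mol in electronic energy between the separate, relaxed molecules of the two sides at M06-2X/6-31G(d)//B3LYP-D3(BJ)/def2-SVP in the gas phase. The final two values are a reaction energy of -43.5 kcal/mol in electronic energy between the separate, relaxed molecules of the two sides at ωB97X-D/def2-SVP//B3LYP-D3(BJ)/def2-SVP in the gas phase and a reaction energy of -48.2 kcal/mol in electronic energy between the separate, relaxed molecules of the two sides at ωB97X-D/def2-TZVP//B3LYP-D3(BJ)/def2-SVP in the gas phase.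

Back to the barrier, and to the shifts, taken one at a time. To begin with, going from B3LYP-D3(BJ)/def2-SVP to B3LYP/6-31G(d)//B3LYP-D3(BJ)/def2-SVP, in electronic energy in the gas phase, lowers the barrier, counted from the reactant at its lowest located minimum, by 5.4 kcal/mol. Next, going from B3LYP-D3(BJ)/def2-SVP to M06-2X/6-31G(d)//B3LYP-D3(BJ)/def2-SVP, in electronic energy in the gas phase, lowers the barrier, counted from the reactant at its lowest located minimum, by 2.0 kcal/mol. Then, going from B3LYP-D3(BJ)/def2-SVP to ωB97X-D/def2-SVP//B3LYP-D3(BJ)/def2-SVP, in electronic energy in the gas phase, raises the barrier, counted from the reactant at its lowest located minimum, by 2.8 kcal/mol. And finally, going from B3LYP-D3(BJ)/def2-SVP to ωB97X-D/def2-TZVP//B3LYP-D3(BJ)/def2-SVP, in electronic energy in the gas phase, lowers the barrier, counted from the reactant at its lowest located minimum, by 3.0 kcal/mol.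

What does the dispersion term do to the barrier of this step? At B3LYP-D3(BJ)/def2-SVP, in electronic energy, the D3(BJ) dispersion term moves the barrier, counted from the reactant at its lowest located minimum, by 0.5 kcal/mol, which counts as about the same.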